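Start with what sits on the reacting atoms in `O=[N+]([O-])c1ccc([C:7]#[CH:3])cc1.C[BH:8]C>>C[B:8](C)[C:7](c1ccc([N+](=O)[O-])cc1)=[CH2:3]`. C7 bears a benzene ring, and that ring carries a nitro group para to C7. C3 bears only a hydrogen at the end of the triple bond. B8 carries two methyl groups and H8. Partner A is `[CH:3]#[C:7]c1ccc([N+](=O)[O-])cc1`, which bears C3 and C7, and partner B is `C[BH:8]C`, which bears H8 and B8.

As drawn, from left to right, this step is a hydroboration of an alkyne by a free monomeric borane, boron and hydrogen adding to one side over four centres.

What has to change? Read it off the drawing: C7-B8 forms, C3-H8 forms and B8-H8 breaks, which makes two bonds formed and one broken. Boron ends up on the carbon that bears the ring, and H8 ends up on the terminal carbon. The triple bond between C7 and C3 is drawn double on the right. So you have some open questions. How far has each bond come at the saddle point? Which way round do the frontier orbitals pair up? What does it cost to bend each partner into shape?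

Take the geometry. The optimised structure has lengths of 1.83 Å for C7-B8 and 1.77 Å for C3-H8 and 1.25 Å for B8-H8 at the transition state. For comparison, the reactant end of the path has B8-H8 at 1.22 Å at the reactant end of the path, and the product end has C7-B8 at 1.58 Å at the product end of the path and C3-H8 at 1.09 Å.

Now put that in terms of bonding. The charges are IAO charges and the bond orders are of Wiberg's kind, in the IAO basis, at B3LYP-D3(BJ)/def2-SVP. C7-B8 has covered 46% of the way to its product bond order at the transition state, while C3-H8 has covered 15% of the way to its product bond order. B8-H8 has covered 26% of the way to its product bond order. How do these bonds stand against each other? At the transition state, C3-H8 is less advanced than C7-B8, and at the transition state, C7-B8 is further along than B8-H8. And where on the path are you? The three forming and breaking bonds have made 29% of their change in bond order on average at the transition state, and the saddle point is early. The path runs in one stage.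

Which orbital pairing offers the narrower gap? The gap from the HOMO of partner B to the LUMO of partner A at B3LYP-D3(BJ)/def2-SVP, 5.5 eV, is smaller than the gap from the HOMO of partner A to the LUMO of partner B at B3LYP-D3(BJ)/def2-SVP, 6.5 eV. And what happens at boron? B8 shows 0.21 e on B8 at the reactant end of the path, and then 0.05 e on B8 at the transition state.

Now you need energies. The level is ωB97M-V/def2-TZVP//B3LYP-D3(BJ)/def2-SVP in the gas phase, the energies are given in free energy (low modes after Grimme, 1 M) and a barrier is counted from the complex of the two partners, unless something else is named. What about the cost of bending? The electronic distortion energy of partner B at B3LYP-D3(BJ)/def2-SVP in the gas phase, 17.3 kcal/mol, is larger than that of partner A, 5.8 kcal/mol. Bring in the attraction between the bent partners as well: the 5.8 kcal/mol of electronic energy to distort partner A, the 17.3 kcal/mol of electronic energy to distort partner B and the electronic interaction energy of -20.9 kcal/mol between them add up to the barrier of 2.2 kcal/mol in electronic energy above the separated molecules at B3LYP-D3(BJ)/def2-SVP in the gas phase.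

So how high is the step from the complex? The climb comes out as a barrier of 10.5 kcal/mol at ωB97M-V/def2-TZVP//B3LYP-D3(BJ)/def2-SVP in the gas phase, in free energy (low modes after Grimme, 1 M), above the complex of the two partners. And where does it end? The path closes with a reaction energy of -40.5 kcal/mol at ωB97M-V/def2-TZVP//B3LYP-D3(BJ)/def2-SVP in the gas phase, in free energy (low modes after Grimme, 1 M), between the minima at the two ends of the path.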